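`CCO[C@@H:9](C)[C:3](=O)[CH:6]=[N+:2]=[N-:7]>>CCO[C@@H:9](C)[CH:6]=[C:3]=O.[N:2]#[N:7]`

`C[C@@H:9](c1ncco1)[C:3](=O)[CH:6]=[N+:2]=[N-:7]>>C[C@@H:9](c1ncco1)[CH:6]=[C:3]=O.[N:2]#[N:7]`

Read from left to right, both reactions drawn here are of one class: each is a Wolff rearrangement.

The ethoxy member and the oxazol-2-yl member share one reacting core: a carbonyl carbon, C3, bonded to the diazo carbon C6, which carries one hydrogen and N2, with the terminal N7 on N2. C3 is also bonded to C9, a carbon that holds a methyl group and one hydrogen. Each reactant is a diazo ketone. In both reactions, the C9-C3 bond breaks, the C9-C6 bond forms and the C6-N2 bond breaks. The C3-C6 bond rises to a double bond, and the N2-N7 bond rises to a triple bond. The one group that is changed sits on C9. In the ethoxy member it is an ethoxy group, bonded to C9 through its oxygen; in the oxazol-2-yl member it is an oxazol-2-yl group, bonded to C9 through a ring carbon. That ring has five atoms, among them one oxygen and one nitrogen, and the attached carbon stands between these two. C9 is itself a reacting atom, so the changed group stands on an atom that loses one bond and gains another. The products are dinitrogen, made up of N2 and N7, and a ketene in which C6 carries C9 with its three substituents.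

A gap is called only where it is larger than 1.0 kcal/mol; no structure is optimised anew for the other kind of energy: geometries and harmonic frequencies are those of B3LYP-D3(BJ)/def2-SVP; both members' barriers are counted from the reactant at its lowest located minimum; the level and the medium stay the same throughout: B3LYP-D3(BJ)/def2-SVP, in the gas phase; 298.15 K and 1 atm, ideal gas, are the conditions of the free energies.

In electronic energy one finds a barrier of 44.9 kcal/mol for the ethoxy member and of 44.5 kcal/mol for the oxazol-2-yl member: 0.4 kcal/mol apart, and so too close to call.

In free energy the barrier is 41.4 kcal/mol for the ethoxy member and 39.6 kcal/mol for the oxazol-2-yl member; the gap is 1.8 kcal/mol, and the lower barrier is the oxazol-2-yl member's.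

The ethoxy member's barrier moves by -3.5 kcal/mol from electronic energy to free energy, the oxazol-2-yl member's by -4.9 kcal/mol; the gap, the oxazol-2-yl member's barrier less the ethoxy member's, goes from -0.4 kcal/mol to -1.8 kcal/mol: a move of 1.4 kcal/mol.

Taking the counted pairs of the class together, 65 pairs of 69 reactions, the sizes of the moves have these medians: 5.0 kcal/mol for a barrier, 1.0 kcal/mol for a gap; for eight of ten gaps the move is 1.9 kcal/mol or less; 24 of the pairs have a gap that is called in electronic energy: in free energy the order is kept in 16 of these, turned round in 1 and too close to call in 7; this pair is among those counted.

Turning to a further pair of the class, take the gap in electronic energy as the estimate of the gap in free energy, usually to within 1.9 kcal/mol; a barrier by itself moves by 5.0 kcal/mol in the median, at least twice as far as a gap (1.0 kcal/mol); how true the harmonic treatment is lies outside these numbers.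

The gap of this pair moves by 1.4 kcal/mol, which lies within the 1.9 kcal/mol that covers eight cases of ten; and an order that cannot be called in electronic energy is called in free energy: the lower barrier is the oxazol-2-yl member's.

How often such an estimate holds was counted on some computed cases of the class; for further cases it may hold less often.

Outside that comparison, on the same geometries, the more reliable ωB97M-V/def2-TZVP gives electronic barriers of 38.2 kcal/mol for the ethoxy member and 35.3 kcal/mol for the oxazol-2-yl member. By those values the oxazol-2-yl member has the lower barrier.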